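`N=[C:6]=[CH:3][CH:4](N)N`

Question: for the shift of H4 from C4 to C6 in `N=[C:6]=[CH:3][CH:4](N)N`, how high is the barrier, and what does the transition state look like?

The forecaster could see the two drawn structures, the list of bonds that change, and the method to be used; it could see no energy, no length and no bond order. The whole step reads `N=[C:6]=[CH:3][CH:4](N)N>>[H]/N=[CH:6]\[CH:3]=[C:4](N)N`. In the reactant, C4 carries two amino groups, H4 and C3, and C3 is doubly bonded to C6, which is in turn doubly bonded to a nitrogen. In the product `[H]/N=[CH:6]\[CH:3]=[C:4](N)N`, the former H4 sits on C6. Between the two pictures C4-H4 breaks and C6-H4 forms. C3-C6 drops to a single bond, and C4-C3 rises to a double bond. At the saddle point the reacting atoms form a ring of four atoms, with H4 bridging C4 and C6 over C3.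

The forecaster reasoned that a hydrogen bridging two carbons separated by one atom is an electronically poorly matched arrangement, and that the barrier should therefore be high by the standards of pericyclic chemistry. It reasoned further that the reactant joins two rather unstable motifs, and that the product should lie a long way beneath it thanks to conjugation from the two amino groups through the alkene into the imine. The forecaster thought that the amino groups on C4 would make the breaking bond easy to polarise, so that H4 could leave with some protonic character; that polarity is probably mistaken, since amino groups are lone-pair donors that favour hydridic character. The energy released was expected to pull the barrier down from what a plain hydrocarbon shift of this kind would demand. For the geometry, the forecaster argued that so much release of energy should give a transition state resembling the reactant. The breaking bond was expected to be stretched moderately, and the forming bond was expected to be the longer of the two. The transition state was guessed to be early.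

The saddle point and the energies are the RGD1 data set's: electronic energies at B3LYP-D3/TZVP in the gas phase, each side as the set optimised it. The set assigned the saddle point to this reaction with a trained classifier and reports no path followed from it at a DFT level. Bond orders (Wiberg, IAO basis) and IAO charges are ours, at B3LYP-D3(BJ)/def2-SVP on the set's geometries. The set lists the step the other way round, so the barrier at the set's level is counted from the set's energies of the saddle point and of the side told here as the reactant.

Geometry comes before energy. For the breaking bond, the optimised saddle point shows C4-H4 measuring 1.56 Å at the transition state. On this length: the forecast of 1.37 Å for C4-H4 was 0.19 Å too short. The forming bond appears in the same structure with C6-H4 measuring 1.47 Å. The forecast of 1.47 Å for C6-H4 was exactly right, which counts as a hit.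

The bond orders tell how much of each contact is present in that structure. The analysis assigns a bond order of 0.39 for C4-H4 and a bond order of 0.42 for C6-H4. The carbon skeleton of the ring has a bond order of 1.57 for C3-C6 and a bond order of 1.05 for C4-C3. Expressed as shares of the change between reactant and product: C4-H4 stands at 58% of its change in bond order, and C6-H4 stands at 45% of its change in bond order. On average the two forming and breaking bonds stand at 52% of their change in bond order. As to where the saddle point stands between the two sides, the blind forecast that the transition state would be early does not hold: this is a central transition state.

Now the energies. Between reactant and product the calculation finds a reaction energy of -21.1 kcal/mol. For the back reaction there is a reverse barrier above the product that comes to 70.9 kcal/mol. The forward step has a barrier above the reactant that comes to 49.7 kcal/mol. Concerning that height, the blind forecast of 38.0 kcal/mol for the barrier was 11.7 kcal/mol too low.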